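`O=c1o[cH:1][cH:2][cH:9][c:8]1Cl.C[C:7]#[C:5]Br>>C[C:7]1=[C:5](Br)[C@H:1]2OC(=O)[C@:8]1(Cl)[CH:9]=[CH:2]2`

`O=c1o[cH:1][cH:2][cH:9][c:8]1F.C[C:7]#[C:5]Br>>C[C:7]1=[C:5](Br)[C@@H:1]2OC(=O)[C@@:8]1(F)[CH:9]=[CH:2]2`

Each of the two reactions drawn here, read from left to right, is a Diels-Alder reaction of a 2-pyrone with an alkyne.

Both reactions share the same alkyne, which carries a methyl group on C7 and a bromine atom on C5, and the same ring skeleton in its partner. That partner is a six-membered cyclic ester: a ring oxygen sits between the carbonyl carbon and a ring carbon, and the remaining ring atoms complete a conjugated diene. Within the diene, C1 is bonded to the ring oxygen and carries a hydrogen; C2 and C9 are the inner carbons, each with a hydrogen; C8 is bonded to the carbonyl carbon. In both the chloro member and the fluoro member, two bonds form, C8-C7 and C1-C5, and no bond breaks. C7-C5 goes from a triple to a double bond, C9-C2 rises to a double bond, and C8-C9 and C2-C1 each drop to a single bond. The one group that differs stands on C8: chlorine in the chloro member, fluorine in the fluoro member. It sits on an atom that gains a bond. Each product is a bridged bicyclic lactone with C1 and C8 as bridgeheads, joined by the C9-C2 alkene, the C7-C5 alkene and the ester link; the halogen stays on C8.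

At 1.0 kcal/mol or less a gap counts as too close to call; a barrier means, for both members, the height above the separated molecules; the kind of energy and the medium stay the same throughout: electronic energy, in the gas phase; the energies at both levels rest on the geometries optimised at B3LYP-D3(BJ)/def2-SVP.

At B3LYP/def2-SVP, the chloro member has a barrier of 26.8 kcal/mol and the fluoro member one of 25.6 kcal/mol: the fluoro member has the lower one, by 1.2 kcal/mol.

At B3LYP-D3(BJ)/def2-SVP one finds a barrier of 16.2 kcal/mol for the chloro member and of 15.7 kcal/mol for the fluoro member; with 0.5 kcal/mol between the two, the barriers are too close to call.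

Between B3LYP/def2-SVP and B3LYP-D3(BJ)/def2-SVP the two barriers move by -10.6 kcal/mol (the chloro member) and -9.9 kcal/mol (the fluoro member); the gap, the fluoro member's barrier less the chloro member's, goes from -1.2 kcal/mol to -0.5 kcal/mol: a move of 0.7 kcal/mol.

Taking the counted pairs of the class together, 533 pairs of 315 reactions, a barrier's move has a median size of 9.3 kcal/mol, a gap's move one of 0.9 kcal/mol, and eight of ten gaps move by no more than 2.0 kcal/mol; the order that is called at B3LYP/def2-SVP, in 329 pairs, stands at B3LYP-D3(BJ)/def2-SVP in 238, is turned round in 6 and is too close to call in 85; this pair is one of those counted.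

If a further pair of this class is in question, take the gap at B3LYP/def2-SVP as the estimate of the gap at B3LYP-D3(BJ)/def2-SVP, usually to within 2.0 kcal/mol; a single barrier is another matter: its median move, 9.3 kcal/mol, is at least twice the gap's, 0.9 kcal/mol; these numbers leave aside how near either level comes to the truth.

This pair's own move of the gap, 0.7 kcal/mol, lies within the 2.0 kcal/mol of eight in ten; the order of the two is called at B3LYP/def2-SVP and too close to call at B3LYP-D3(BJ)/def2-SVP.

How often such an estimate holds was counted on some computed cases of the class; for further cases it may hold less often.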